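What happens to each atom when this azine and this alkene combine, and what does the product look like?

Start with the groups on and beside the atoms that react, and keep the drawing in view: `[cH:9]1[cH:8][cH:11][n:7][n:10][cH:2]1.COC[C:4](C(=O)OC)=[CH2:5]>>COC[C@:4]1(C(=O)OC)[C@H:2]2[CH:9]=[CH:8][C@H:11]([N:7]=[N:10]2)[CH2:5]1`.

The step drawn here, read from left to right, is a Diels-Alder reaction of an azine with an alkene.

The azine is pyridazine, a ring of six atoms with two neighbouring nitrogens, N7 and N10. Its other four ring atoms are carbons, each bearing one hydrogen, and they run C11, C8, C9, C2, with C11 bonded to N7 and C2 bonded to N10. C11 and C2 are the ring atoms that react, and each has a ring nitrogen right beside it. The alkene has its double bond between C4 and C5. C5 is a methylene end with two hydrogens and no other group. C4 bears no hydrogen; it carries a methyl ester group and a methoxymethyl group.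

The product side holds one molecule. C11-C5 forms at one end of the alkene, and C2-C4 forms at the other. No atom leaves a partner; the change among the old bonds lies in their order. C5-C4 drops to a single bond. In the former ring, C11-N7, N10-C2, C8-C11 and C9-C2 each drop to a single bond, while N7-N10 and C9-C8 each rise to a double bond. C2 and C11 are now bridgeheads, each bonded to one hydrogen and three ring atoms. Three bridges of two atoms link them: N10 and N7, C9 and C8, C4 and C5.

Reaction energies are differences between the separate, relaxed molecules of the two sides; the energies are electronic, in the gas phase; one set of geometries, optimised at B3LYP-D3(BJ)/def2-SVP, serves both levels.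

For this step the calculation gives a reaction energy of -8.1 kcal/mol at B3LYP-D3(BJ)/def2-SVP and of -12.6 kcal/mol at ωB97M-V/def2-TZVP: a shift of -4.5 kcal/mol.

For this class (586 counted steps), the shift has a median of -3.8 kcal/mol, eight of ten from -5.1 kcal/mol to -2.7 kcal/mol; among those counted, this step lies inside that span.

For a further step of this class, take 3.8 kcal/mol off the value at B3LYP-D3(BJ)/def2-SVP, and the result estimates that step's reaction energy at ωB97M-V/def2-TZVP, usually to within 1.3 kcal/mol, as far as that span reaches from the median; it is the shift's spread that the margin measures: how near either level comes to the true value is another matter.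

This step by the rule: -8.1 kcal/mol less 3.8 kcal/mol comes to -11.9 kcal/mol; the calculation at ωB97M-V/def2-TZVP has -12.6 kcal/mol, 0.7 kcal/mol away, inside the margin.

How often such an estimate holds was counted on some computed cases of the class; for further cases it may hold less often.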